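`C=[C:5]=[O:1].O=[C:9]=[CH:3]Cl`

On C3 sit a chlorine atom and a hydrogen atom, and these are the only groups on that carbon besides its double bond to C9. C9 in turn carries a terminal oxygen through a second double bond, so this molecule is a row of carbon, carbon and oxygen with chlorine at one end: chloroketene, `O=C=CCl`, or with its labels `O=[C:9]=[CH:3]Cl`. Its partner is the parent ketene, `C=C=O`, labelled `C=[C:5]=[O:1]`. It has the same row of atoms, with a methylene end on C5 and O1 at the other end. O1 has no neighbour but C5, and C5 has no neighbour but O1 and the methylene carbon. The one substituent in the whole pair that is neither hydrogen nor part of the row is the chlorine on C3.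

The whole change reads `C=[C:5]=[O:1].O=[C:9]=[CH:3]Cl>>C=[C:5]1[O:1][C:9](=O)[C@H:3]1Cl`. Two bonds form and nothing leaves. The new bond C3-C5 joins the chlorine-bearing carbon of one molecule to the central carbon of the other. The new bond C9-O1 joins the central carbon of chloroketene to the oxygen of ketene. C3-C9 drops to a single bond. C5-O1 drops to a single bond.

The product is `C=C1OC(=O)[C@H]1Cl`, labelled `C=[C:5]1[O:1][C:9](=O)[C@H:3]1Cl`. It contains a four-membered ring of three carbons and one oxygen. Going round the ring, one meets C5, O1, C9 and C3, and then C5 again. The methylene group stays on C5, held by its double bond outside the ring. The terminal oxygen stays on C9 as a carbonyl group, also outside the ring, so C9 sits between the ring oxygen O1 and C3. The chlorine and the hydrogen stay on C3, which now has four different neighbours and is drawn with one definite handedness.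

As drawn, this reaction is a [2+2] cycloaddition of two ketenes to a 4-alkylidene beta-lactone (the diketene type); a card of that class is counted over 47 such reactions that we have computed ourselves, each with a path that joins its two ends; all of them pair two ketenes with at most one group each, and have a halogen as their varied group. A barrier counts from the separated molecules; all energies are electronic, at ωB97M-V/def2-TZVP//B3LYP-D3(BJ)/def2-SVP in the gas phase. From 9.3 kcal/mol to 18.6 kcal/mol run the middle eight tenths of the card's barriers; the median of all is 13.7 kcal/mol. With each member left out in turn, the median of the others misses its barrier by 2.9 kcal/mol on the mean and comes within two kcal/mol for 40% of them. Left out in its turn, this reaction is given 13.6 kcal/mol. The barrier from the calculation itself is 19.5 kcal/mol. This barrier lies over the upper end of the span in which eight of ten of the card's barriers lie. The estimate missed by 5.9 kcal/mol, too low; that is larger than the card's mean error of 2.9 kcal/mol. At the saddle point, C3-C5: between 1.64 Å and 1.92 Å in eight of ten of the card's reactions, 1.78 Å by the card's estimate, 1.84 Å in the calculation; C9-O1: between 2.35 Å and 2.60 Å in eight of ten of the card's reactions, 2.45 Å by the card's estimate, 2.36 Å in the calculation. The saddle point is early, judged by how far the bond changes have come.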